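`C[C:1](C)=[S+:4][O-:3].CC[C:7]#[C:9]C`

Five atoms form the ring in which the bonds change: C1, S4, O3, C9 and C7. The reaction as drawn is `C[C:1](C)=[S+:4][O-:3].CC[C:7]#[C:9]C>>CC[C:7]1=[C:9](C)[O:3][S:4][C:1]1(C)C`. The step drawn here, read from left to right, is a 1,3-dipolar cycloaddition of a sulfine (a thiocarbonyl oxide) to an alkyne. On the left stand two molecules. In the sulfine `C[C:1](C)=[S+:4][O-:3]`, C1 carries two methyl groups and is double-bonded to S4, and S4 is singly bonded to O3; S4 bears the formal positive charge and O3 the formal negative charge. In the alkyne `CC[C:7]#[C:9]C`, C7 and C9 are joined by a triple bond; C7 carries an ethyl group and C9 a methyl group. C1 and O3 are the two ends of the chain of three atoms C1, S4, O3, and C7 and C9 are the two atoms that meet those ends. Two bonds form, C1-C7 and O3-C9, and each joins one molecule to the other. The product `CC[C:7]1=[C:9](C)[O:3][S:4][C:1]1(C)C` is a five-membered ring, closed through C1, S4, O3, C9 and C7, and its drawing holds neither of the formal charges. Each substituent stays on its atom: the two methyl groups on C1, the ethyl group on C7 and the methyl group on C9. C1-S4 drops to a single bond, and C7-C9 is drawn as a double bond in the ring. S4-O3 is drawn single on both sides.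

The level is B3LYP-D3(BJ)/def2-SVP in the gas phase and the energies are given in electronic energy, unless something else is named; a barrier is counted from the complex of the two partners. Throughout, bond orders are Wiberg bond orders in the IAO basis and charges are IAO charges. Along the path, C1 and C7 are the atoms to watch, and with them O3 and C9. 26% into the stretch of the path in which the bonds change, the electronic energy at B3LYP-D3(BJ)/def2-SVP in the gas phase stands at 21.3 kcal/mol above the complex of the two partners; C1-C7 is 2.40 Å long (bond order 0.19), O3-C9 is 2.31 Å long (0.16). Where does the transition state lie? The transition state comes at 39% of the stretch of the path in which the bonds change. What do C1-C7 and O3-C9 look like there? 39% into the stretch of the path in which the bonds change, the electronic energy at B3LYP-D3(BJ)/def2-SVP in the gas phase stands at 23.2 kcal/mol above the complex of the two partners; C1-C7 is 2.25 Å long (bond order 0.34), O3-C9 is 2.17 Å long (0.28). How high is the barrier of the step? The profile has a barrier in electronic energy above the complex of the two partners at B3LYP-D3(BJ)/def2-SVP in the gas phase that comes to 23.2 kcal/mol. Beside it stands a barrier in electronic energy above the complex of the two partners at ωB97M-V/def2-TZVP//B3LYP-D3(BJ)/def2-SVP in the gas phase that comes to 30.1 kcal/mol. How far have the bond changes come at the transition state? Judged by how far the bond changes have come at the transition state, 31% on average (under 40% early, over 60% late), the transition state is early; the per cent of the stretch says where it lies on the way, which is another measure. The path has a single stage. In the ring, C1-C7 and O3-C9 are then the bonds to read again. 98% into the stretch of the path in which the bonds change, the electronic energy at B3LYP-D3(BJ)/def2-SVP in the gas phase stands at 27.9 kcal/mol below the complex of the two partners; C1-C7 is 1.63 Å long (bond order 0.93), O3-C9 is 1.46 Å long (0.96). The point at 98% of that stretch is not the path's end: its energy stands 17.2 kcal/mol above the minimum at the product end of the path. The step has a reaction energy of -45.1 kcal/mol in electronic energy between the minima at the two ends of the path at B3LYP-D3(BJ)/def2-SVP in the gas phase. Oxidised sulfur needs a larger basis than def2-SVP. With the geometries unchanged, a better level, ωB97M-V/def2-TZVP, gives this step a reaction energy of -38.2 kcal/mol.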